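Read off the drawing, for later me: `COc1cccc([C@:7]2(C)[CH2:6][C:5](=O)[O:1]2)c1>>COc1cccc([C:7](C)=[CH2:6])c1.O=[C:5]=[O:1]`. As drawn, from left to right, this step is a loss of carbon dioxide from a beta-lactone ([2+2] cycloreversion to an alkene). Start at the reacting atoms of `COc1cccc([C@:7]2(C)[CH2:6][C:5](=O)[O:1]2)c1`. C7 carries a methyl group and a phenyl ring, and that ring has a methoxy group meta to C7. The other two bonds of C7 go to O1 and to C6, and the drawing marks C7 as a stereocentre. C6 is a methylene carbon with two hydrogens and no other substituent. C5, its neighbour in the ring, is a carbonyl carbon with no hydrogen, and it is bonded to O1. The ring has four atoms: C7, C6, C5 and O1. Two bonds break: C6-C5 and C7-O1. These two bonds share no atom. C6-C7 rises to a double bond. O1-C5 rises to a double bond as well. On the product side, `[CH2:6]=[C:7](C)c1cccc(OC)c1` is the alkene, with C6 as its methylene end and no stereocentre as drawn. The other product, `O=[C:5]=[O:1]`, is carbon dioxide, built from C5, O1 and the carbonyl oxygen. The zero of every barrier is the reactant at its lowest located minimum; a solvent model enters by single points alone, on the geometries optimised in the gas phase; every barrier here is an electronic energy at B3LYP-D3(BJ)/def2-SVP. For this step the calculation gives a barrier of 30.1 kcal/mol in the gas phase and of 23.6 kcal/mol in a conductor-like polarizable continuum model of acetonitrile: a change of -6.5 kcal/mol. In the class as counted, 172 steps, the shift of the barrier has -4.1 kcal/mol as its median and -6.8 kcal/mol to -0.6 kcal/mol as the span of eight in ten; this step, itself counted, lies within that span. Should a further step of the class come up, take 4.1 kcal/mol off its barrier in the gas phase to estimate the one in the conductor-like model of acetonitrile, the margin being 3.5 kcal/mol, the farthest that the span runs from its median; such a margin leaves the continuum model's own error aside; more than half of the median shift is margin here (3.5 kcal/mol of 4.1 kcal/mol): the direction carries to a further step, the size much less so. Worked through for this step, 30.1 kcal/mol less 4.1 kcal/mol equals 26.0 kcal/mol; the barrier computed in the conductor-like model of acetonitrile is 23.6 kcal/mol; the two lie 2.4 kcal/mol apart, inside the margin; the barrier in the gas phase, left as it is, lies 6.5 kcal/mol from the value computed in the conductor-like model of acetonitrile.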